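`[cH:11]1[cH:5][cH:3][n:4][n:7][cH:10]1.CC(=O)N[CH:6]=[CH2:2]>>CC(=O)N[C@H:6]1[C@H:10]2[CH:11]=[CH:5][C@H:3]([N:4]=[N:7]2)[CH2:2]1`

`[cH:11]1[cH:5][cH:3][n:4][n:7][cH:10]1.CN(C)C(=O)[CH:6]=[CH2:2]>>CN(C)C(=O)[C@@H:6]1[C@@H:10]2[CH:11]=[CH:5][C@@H:3]([N:4]=[N:7]2)[CH2:2]1`

The two reactions shown share their class: either one, taken from left to right as drawn, is a Diels-Alder reaction of an azine with an alkene or allene.

The one change between the two structures is the group on C6: the acetamido member carries an acetamido group there, joined through its nitrogen, and the dimethylcarbamoyl member a dimethylcarbamoyl group, joined through its carbonyl carbon. On the left-hand side of each member stand two molecules: a six-membered ring with two adjacent ring nitrogens, and an alkene with a single substituent. Around the ring the labels run C10, C11, C5, C3, N4, N7, and the alkene carbons are C2 and C6. The right-hand side of each member is one bicyclic molecule, with C3 and C10 as bridgeheads and three bridges of two atoms between them: C5 and C11, N4 and N7, C2 and C6. Two bonds are new there, C3-C2 and C10-C6, and no bond is gone. C2-C6, C3-N4, N7-C10, C5-C3 and C11-C10 each drop to a single bond; N4-N7 and C11-C5 each rise to a double bond. The changed group stands on C6 on both sides, an alkene carbon on the left and a bridge carbon on the right: directly on an atom whose bonds change.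

Reactants and products keep the structures optimised at B3LYP-D3(BJ)/def2-SVP, where their harmonic frequencies are computed as well; for both members the reaction energy is taken between the separate, relaxed molecules of the two sides, right-hand side less left-hand side; what is compared throughout is the reaction energy at B3LYP-D3(BJ)/def2-SVP in the gas phase; which member has the lower, that is the more negative, reaction energy is said only for differences above 1.0 kcal/mol; in the zero-point-corrected energy each molecule's electronic energy is raised by the zero-point energy of its harmonic vibrations.

In electronic energy, -5.0 kcal/mol is computed as the reaction energy of the acetamido member, -9.7 kcal/mol as that of the dimethylcarbamoyl member: the dimethylcarbamoyl member is lower in reaction energy by 4.7 kcal/mol.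

The reaction energies in the zero-point-corrected energy are -1.2 kcal/mol (the acetamido member) and -5.6 kcal/mol (the dimethylcarbamoyl member), so that the dimethylcarbamoyl member lies 4.4 kcal/mol lower.

The difference, the dimethylcarbamoyl member's reaction energy less the acetamido member's, is itself a reaction energy: that of a formal exchange, the dimethylcarbamoyl member's reaction run forwards and the acetamido member's run backwards.

On going from electronic energy to the zero-point-corrected energy the reaction energy of the acetamido member shifts by +3.8 kcal/mol, the one of the dimethylcarbamoyl member by +4.1 kcal/mol; that takes the difference from -4.7 kcal/mol to -4.4 kcal/mol: a change of 0.3 kcal/mol.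

Within the class (319 counted pairs from 277 reactions), the median shift of a reaction energy is 4.3 kcal/mol in size, the median change of a difference 0.3 kcal/mol; eight in ten differences change by 0.6 kcal/mol or less; of 233 pairs with a lower member in electronic energy, that member is still the lower in the zero-point-corrected energy in 214, the other one in none, and the call is too close in 19; this pair was itself counted for the class.

For one more pair from the class, carry the difference in electronic energy over unchanged; eight times out of ten the difference in the zero-point-corrected energy lies within 0.6 kcal/mol of that; the ranking is kept in 214 of 233 ranked pairs; one reaction energy alone shifts by 4.3 kcal/mol in the median, at least double the 0.3 kcal/mol of a difference; what is measured is the change of the kind of energy, not the error of the harmonic treatment.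

Carried over unchanged, this pair's difference would be off by 0.3 kcal/mol, within the 0.6 kcal/mol allowed; and the dimethylcarbamoyl member keeps the lower reaction energy from electronic energy to the zero-point-corrected energy.

How often such an estimate holds was counted on some computed cases of the class; for further cases it may hold less often.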